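`C[C:2](=O)[OH:9].C/[CH:6]=[CH:5]/N`

Carbon C2 of acetic acid `C[C:2](=O)[OH:9]` bears a methyl group, a doubly bonded oxygen and the hydroxyl oxygen O9. The alkene `C/[CH:6]=[CH:5]/N` has two reacting carbons, each with one hydrogen: C5 bears an amino group and C6 a methyl group, and these two groups stand trans across the double bond. The step as drawn is `C[C:2](=O)[OH:9].C/[CH:6]=[CH:5]/N>>C[C:2](=O)[CH:6](C)[CH:5](N)[OH:9]`. The bonds that change in this step: a carbon-carbon bond forms, a carbon-oxygen bond forms, a carbon-oxygen bond breaks and a carbon-carbon double bond becomes a single bond; the members of its class, steps that start from two molecules, drawn from a public data set and recomputed here, share this pattern. The sorting looks at the changing bonds and at which of them share an atom, at nothing beyond in the molecules; the members hold up to 10 non-hydrogen atoms.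

What happens to the acid? It is cut at C2-O9, which breaks, and its two parts add across the double bond of the alkene. The acetyl part goes to C6, where C2-C6 forms; the hydroxyl part goes to C5, where O9-C5 forms. C5-C6 drops to a single bond.

Which shape do the reacting atoms take at the saddle point? C2, C6, C5 and O9 form a ring of four atoms there.

What is new in the product `C[C:2](=O)[CH:6](C)[CH:5](N)[OH:9]`? C2 is now a ketone carbonyl carbon, bonded to C6 in place of O9. C5 bears the amino group and the hydroxyl group on the same carbon, and C6, now a saturated carbon, holds its methyl group between C2 and C5.

The geometries come from B3LYP-D3(BJ)/def2-SVP; the barriers, electronic energies in the gas phase, count from the separated molecules.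

The barrier of this step: 44.7 kcal/mol at B3LYP/def2-SVP; 38.1 kcal/mol at B3LYP-D3(BJ)/def2-SVP; the move, -6.6 kcal/mol. The 179 steps of its class computed alike show -6.4 kcal/mol in the median for that change, eight of ten between -8.1 kcal/mol and -5.2 kcal/mol: this step lies inside that span. Add the class's median to a barrier at B3LYP/def2-SVP: in eight of ten or more of these steps the sum lay within 1.7 kcal/mol of the barrier at B3LYP-D3(BJ)/def2-SVP; on a next step of the class allow for as much. This step's own barriers, 44.7 kcal/mol at B3LYP/def2-SVP and 38.1 kcal/mol at B3LYP-D3(BJ)/def2-SVP, differ by 6.6 kcal/mol; with the median added the sum reads 38.3 kcal/mol and misses by 0.2 kcal/mol: within the allowance. This step is one of the 179 steps counted.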